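How high is the barrier for the loss of nitrogen from `[CH:6]1=[CH:8][C@H:5](C2CC2)[N:7]=[N:1][CH2:2]1`, and by how much does that number differ from one level of theory to another?

The ring of `[CH:6]1=[CH:8][C@H:5](C2CC2)[N:7]=[N:1][CH2:2]1` has six atoms: C5, C8, C6, C2, N1 and N7. C5 carries the cyclopropyl group and one hydrogen, and it is bonded to N7 on one side and to C8 on the other. C2 is a methylene group between N1 and C6, with no further substituent. C8 and C6 are joined by the ring's carbon-carbon double bond, and each carries one hydrogen. N1 and N7 are joined by the nitrogen-nitrogen double bond.

The products are `[CH2:2]=[CH:6]/[CH:8]=[CH:5]\C1CC1` and `[N:7]#[N:1]`. C5-N7 and C2-N1 break, so the ring opens and both nitrogens leave as one molecule. N1-N7 rises to a triple bond. C5-C8 and C6-C2 each rise to a double bond, and C8-C6 drops to a single bond. The cyclopropyl group stays on C5 and ends up on one end of the new diene.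

The saddle point of this step and the minima on both sides were optimised at B3LYP-D3(BJ)/def2-SVP, and every other level here is a single point on those geometries. How high is the saddle point, and how much energy separates the two sides?

What follows is electronic energy at B3LYP-D3(BJ)/def2-SVP in the gas phase wherever nothing else is named, with each barrier counted from the reactant at its lowest located minimum. For the step as drawn, the calculation finds an 11.4 kcal/mol barrier in electronic energy above the reactant at its lowest located minimum at B3LYP-D3(BJ)/def2-SVP in the gas phase. The step comes with a reaction energy of -34.3 kcal/mol in electronic energy between the separate, relaxed molecules of the two sides at B3LYP-D3(BJ)/def2-SVP in the gas phase.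

What do the same structures give at the other levels? The opening single point yields a 10.6 kcal/mol barrier in electronic energy above the reactant at its lowest located minimum at B3LYP/def2-SVP//B3LYP-D3(BJ)/def2-SVP in the gas phase, beside a reaction energy of -40.3 kcal/mol in electronic energy between the separate, relaxed molecules of the two sides at B3LYP/def2-SVP//B3LYP-D3(BJ)/def2-SVP in the gas phase. How large is the shift against the geometry's own level? In electronic energy in the gas phase, the change from B3LYP-D3(BJ)/def2-SVP to B3LYP/def2-SVP//B3LYP-D3(BJ)/def2-SVP moves the barrier, counted from the reactant at its lowest located minimum, by 0.7 kcal/mol, which counts as about the same.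

What does a change of basis set give? Next in line stands a 10.0 kcal/mol barrier in electronic energy above the reactant at its lowest located minimum at B3LYP/6-31G(d)//B3LYP-D3(BJ)/def2-SVP in the gas phase, paired with a reaction energy of -38.8 kcal/mol in electronic energy between the separate, relaxed molecules of the two sides at B3LYP/6-31G(d)//B3LYP-D3(BJ)/def2-SVP in the gas phase. In electronic energy in the gas phase, the change from B3LYP-D3(BJ)/def2-SVP to B3LYP/6-31G(d)//B3LYP-D3(BJ)/def2-SVP lowers the barrier, counted from the reactant at its lowest located minimum, by 1.4 kcal/mol.

Three single points remain, two of them with one functional on different basis sets. The odd one out comes to a 13.7 kcal/mol barrier in electronic energy above the reactant at its lowest located minimum at M06-2X/6-311+G(d,p)//B3LYP-D3(BJ)/def2-SVP in the gas phase, beside a reaction energy of -37.8 kcal/mol in electronic energy between the separate, relaxed molecules of the two sides at M06-2X/6-311+G(d,p)//B3LYP-D3(BJ)/def2-SVP in the gas phase. In electronic energy in the gas phase, the change from B3LYP-D3(BJ)/def2-SVP to M06-2X/6-311+G(d,p)//B3LYP-D3(BJ)/def2-SVP raises the barrier, counted from the reactant at its lowest located minimum, by 2.3 kcal/mol.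

The pair opens with a 15.5 kcal/mol barrier in electronic energy above the reactant at its lowest located minimum at ωB97X-D/6-311+G(d,p)//B3LYP-D3(BJ)/def2-SVP in the gas phase, paired with a reaction energy of -35.6 kcal/mol in electronic energy between the separate, relaxed molecules of the two sides at ωB97X-D/6-311+G(d,p)//B3LYP-D3(BJ)/def2-SVP in the gas phase. In electronic energy in the gas phase, the change from B3LYP-D3(BJ)/def2-SVP to ωB97X-D/6-311+G(d,p)//B3LYP-D3(BJ)/def2-SVP raises the barrier, counted from the reactant at its lowest located minimum, by 4.2 kcal/mol.

What remains for the second basis set of the pair? The step there has a 15.5 kcal/mol barrier in electronic energy above the reactant at its lowest located minimum at ωB97X-D/def2-TZVP//B3LYP-D3(BJ)/def2-SVP in the gas phase, beside a reaction energy of -37.4 kcal/mol in electronic energy between the separate, relaxed molecules of the two sides at ωB97X-D/def2-TZVP//B3LYP-D3(BJ)/def2-SVP in the gas phase. In electronic energy in the gas phase, the change from B3LYP-D3(BJ)/def2-SVP to ωB97X-D/def2-TZVP//B3LYP-D3(BJ)/def2-SVP raises the barrier, counted from the reactant at its lowest located minimum, by 4.1 kcal/mol.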